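Let us read the drawing on the board: `C[C:4]#[N+:9][CH2-:7].C/[CH:3]=[CH:2]/CC#N>>C[C:4]1=[N:9][CH2:7][C@@H:3](C)[C@@H:2]1CC#N`. One molecule is `[CH2-:7][N+:9]#[C:4]C`, with a methyl group on C4, N9 in the middle and a methylene end at C7. The alkene `C/[CH:3]=[CH:2]/CC#N` carries a methyl group on C3 and a cyanomethyl group on C2. Its counterpart `C/[CH:3]=[CH:2]/CCC` differs in one place: a propyl group stands on C2. Two bonds form, C4-C2 and C7-C3. The product `C[C:4]1=[N:9][CH2:7][C@@H:3](C)[C@@H:2]1CC#N` has a five-membered ring. So the group we vary sits directly on C2, an atom that gains a bond.

What would we look for from these structures alone? The forecaster reasoned that the first molecule would react faster with an alkene whose empty orbital is lowered by withdrawing groups. The forecaster judged the propyl group a plain alkyl donor, so that alkene should have a relatively high barrier. The forecaster argued that the cyano group would pull on the double bond through one saturated carbon, and it expected the activation to stay limited. The forecaster expected the cyanomethyl member to have the lower barrier, and it guessed a figure for the gap.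

Unless something else is named, an energy here is an electronic energy at ωB97M-V/def2-TZVP on geometries from B3LYP-D3(BJ)/def2-SVP in the gas phase and a barrier is counted from the separated molecules. On the ordering of the two members, the blind forecast that the cyanomethyl member would have the lower barrier holds: the barrier in electronic energy above the separated molecules at ωB97M-V/def2-TZVP//B3LYP-D3(BJ)/def2-SVP in the gas phase for the cyanomethyl member, 5.9 kcal/mol, is lower than that for the propyl member, 8.9 kcal/mol. Set side by side, the barrier in electronic energy above the separated molecules at ωB97M-V/def2-TZVP//B3LYP-D3(BJ)/def2-SVP in the gas phase of the propyl member lies 3.0 kcal/mol above that of the cyanomethyl member. The blind forecast of 1.5 kcal/mol for the gap by which the cyanomethyl member would lie below the other, both barriers taken in electronic energy above the separated molecules at ωB97M-V/def2-TZVP//B3LYP-D3(BJ)/def2-SVP in the gas phase, came out 1.5 kcal/mol too small, which counts as a hit.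

Now we turn to the saddle points of the two members. For the bonds and atoms we are about to read, the charges are IAO charges and the bond orders are of Wiberg's kind, in the IAO basis, at B3LYP-D3(BJ)/def2-SVP. The varied group stands on C2. We look at C4-C2 and then at C7-C3. The two members are about the same in the C4-C2 distance, the charge on C4, the charge on C7, the charge on C2 and the charge on C3, all at the transition state. C7-C3 stands one atom along from the varied group, and in the calculation C7-C3 at the transition state of the propyl member, 2.51 Å, is longer than that bond at the transition state of the cyanomethyl member, 2.45 Å. Within each member, C4-C2 at the transition state of the cyanomethyl member, 2.43 Å, and C7-C3, 2.45 Å, are about the same, and C4-C2 at the transition state of the propyl member, 2.41 Å, is shorter than C7-C3, 2.51 Å. Judged by progress, C7-C3 and C4-C2 are about equally far along at the transition state of the cyanomethyl member, and at the transition state of the propyl member, C7-C3 and C4-C2 are about equally far along. Along the path, the transition state is early in both members.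

Where does the step end? The reaction energy in electronic energy between the separate, relaxed molecules of the two sides at ωB97M-V/def2-TZVP//B3LYP-D3(BJ)/def2-SVP in the gas phase for the cyanomethyl member, -77.1 kcal/mol, and that for the propyl member, -77.3 kcal/mol, are about the same.

Finally, for the same two members, the barrier in electronic energy above the separated molecules at B3LYP-D3(BJ)/def2-SVP in the gas phase for the cyanomethyl member, 3.0 kcal/mol, is lower than that for the propyl member, 6.1 kcal/mol.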